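In the reaction `C[C@@H:9]1[CH2:1][C:6](=O)[O:3]1>>C[CH:9]=[CH2:1].O=[C:6]=[O:3]`, a methyl group and one hydrogen sit on C9, two hydrogens on C1, and a carbonyl oxygen outside the ring on C6. As drawn, from left to right, this step is a loss of carbon dioxide from a beta-lactone ([2+2] cycloreversion to an alkene). The reactant `C[C@@H:9]1[CH2:1][C:6](=O)[O:3]1` is a four-membered ring of three carbons and one oxygen. C9 is the stereocentre of the drawing, and O3 links it to the carbonyl carbon C6. The product side holds two molecules, propene `[CH2:1]=[CH:9]C` and carbon dioxide `O=[C:6]=[O:3]`. C1-C6 breaks and C9-O3 breaks, and these two bonds lie on opposite sides of the ring. No bond joins two atoms that were apart in the reactant. C1-C9 rises to a double bond in propene, with C1 as its methylene end. O3-C6 rises to a double bond in carbon dioxide, where O3 and the carbonyl oxygen both stand on C6. C9 keeps its methyl group and one hydrogen as a doubly bonded carbon, and the stereocentre is lost. Throughout this class one molecule becomes two; geometries, harmonic frequencies and energies are all computed at B3LYP-D3(BJ)/def2-SVP in the gas phase; the two reaction energies told here are taken between the separate, relaxed molecules of the two sides, as the product side's energy less the reactant side's; free energies are for ideal gases at 298.15 K, each species at 1 atm. A correction of -13.8 kcal/mol leads from this step's reaction energy of -7.6 kcal/mol in electronic energy to -21.4 kcal/mol in free energy. By itself the entropy term is -11.7 kcal/mol: each of the two products has translation and rotation of its own, where the one reactant had a single share; zero-point energy and thermal enthalpy make up the other -2.1 kcal/mol of the correction. Whatever the class, over 8,144 computed steps in which one molecule becomes two, the largest with 24 non-hydrogen atoms, -15.1 kcal/mol is the median correction, and from -17.1 kcal/mol to -13.3 kcal/mol lie four in five; where no class is known, take 15.1 kcal/mol off the electronic reaction energy and keep a margin of 2.0 kcal/mol. The margin is too narrow for some kinds of splitting, though, which take off about 18 kcal/mol. Set apart as this class, 172 counted steps show a median correction of -13.4 kcal/mol, with -14.3 kcal/mol to -13.1 kcal/mol for four in five; this step lies inside that range. The finer rule puts the reaction energy in free energy of a further step of the class at its electronic reaction energy less 13.4 kcal/mol, margin 0.9 kcal/mol, as far as that range reaches from the median; it is the correction's spread that the margin measures: how accurate the reaction energy is at this level is another matter. Here the rule by the count of molecules yields -22.7 kcal/mol and the calculation -21.4 kcal/mol: a gap of 1.3 kcal/mol, inside that rule's margin of 2.0 kcal/mol. By the class's median, -7.6 kcal/mol less 13.4 kcal/mol, the estimate for this step is -21.0 kcal/mol: a gap of 0.4 kcal/mol to the computed -21.4 kcal/mol, inside the class's margin of 0.9 kcal/mol; here the class's rule comes nearer.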